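Which way round does `[N-:1]=[N+:6]=[O:7]` add across the triple bond of `C[C:2]#[C:9]c1ccc(Br)cc1`, and what separates the two orientations?

Start with the alkyne. Its two triple-bonded carbons carry different groups: C2 bears the methyl group and C9 bears the para-bromophenyl ring. The other molecule is a chain of three atoms, with N6 in the middle, N1 at one end and O7 at the other. As drawn, N6 carries the formal positive charge and N1 the formal negative one. Each end of the chain can bond to either alkyne carbon, and this gives two pairings. Each makes one carbon-oxygen bond and one carbon-nitrogen bond; what differs is which alkyne carbon takes which end.

Path 2 puts the oxygen on the carbon with the ring: `[N-:1]=[N+:6]=[O:7].C[C:2]#[C:9]c1ccc(Br)cc1>>C[c:2]1[n:1][n:6][o:7][c:9]1-c1ccc(Br)cc1`. O7-C9 and N1-C2 form, and the product is `C[c:2]1[n:1][n:6][o:7][c:9]1-c1ccc(Br)cc1`, with the methyl group on the carbon bonded to N1 and the para-bromophenyl ring on the carbon bonded to O7. Path 1 has the opposite pairing: `[N-:1]=[N+:6]=[O:7].C[C:2]#[C:9]c1ccc(Br)cc1>>C[c:2]1[o:7][n:6][n:1][c:9]1-c1ccc(Br)cc1`. O7-C2 and N1-C9 form, and the product is `C[c:2]1[o:7][n:6][n:1][c:9]1-c1ccc(Br)cc1`, with the methyl group on the carbon bonded to O7 and the para-bromophenyl ring on the carbon bonded to N1. Either product holds a ring of five atoms.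

Three questions are open. How far apart are the atoms of each new bond at the saddle point? Which orientation has the lower barrier, and by how much? Which product lies lower in energy?

Take the geometry of path 2, where the reacting atoms form a ring of five atoms at the saddle point. The optimised structure has O7-C9 at 2.20 Å and N1-C2 at 2.01 Å at the transition state of path 2. The opposite pairing also forms a ring of five atoms, and for it the calculation finds O7-C2 at 2.16 Å and N1-C9 at 2.07 Å at the transition state of path 1.

How far have the bonds come at these points? By bond order is meant the Wiberg bond order in the IAO basis, at B3LYP-D3(BJ)/def2-SVP. On the position along the path, the transition state is early in both paths. Set side by side, the two paths are about the same in the mean share of their change in bond order that the two forming bonds have made and the synchronicity, all at the transition state.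

Now the heights. The level is ωB97M-V/def2-TZVP//B3LYP-D3(BJ)/def2-SVP in the gas phase, the energies are given in electronic energy and a barrier is counted from the complex of the two partners, unless something else is named. Both paths start from the same two molecules, and the calculation sets their barriers side by side: the barrier in electronic energy above the complex of the two partners at ωB97M-V/def2-TZVP//B3LYP-D3(BJ)/def2-SVP in the gas phase on path 2, 33.0 kcal/mol, and that on path 1, 32.7 kcal/mol, are about the same. As for the gap, the barrier in electronic energy above the complex of the two partners at ωB97M-V/def2-TZVP//B3LYP-D3(BJ)/def2-SVP in the gas phase of path 1 and that of path 2 lie 0.3 kcal/mol apart, which counts as about the same. On the choice between the two orientations, path 1 and path 2 lie too close to name a winner.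

Turning to the products, the reaction energy in electronic energy between the minima at the two ends of the path at ωB97M-V/def2-TZVP//B3LYP-D3(BJ)/def2-SVP in the gas phase on path 1, -42.6 kcal/mol, is lower than that on path 2, -41.5 kcal/mol.

A last question is how far the barriers move with the method. For the first orientation, the calculation also has a barrier on path 2 of 28.9 kcal/mol in electronic energy above the complex of the two partners at B3LYP-D3(BJ)/def2-SVP in the gas phase. Beside it stands a barrier on path 1 of 29.0 kcal/mol in electronic energy above the complex of the two partners at B3LYP-D3(BJ)/def2-SVP in the gas phase.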